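Bonds to make and break, read straight off `COC(=O)[C:2]#[N+:5][S-:9].c1coc([C:1]2=[CH:6]CCC2)c1>>COC(=O)[C:2]1=[N:5][S:9][C@@H:6]2CCC[C@:1]12c1ccco1`: C2-C1 forms, S9-C6 forms, and no bond breaks outright, though C2-N5 and C1-C6 each give up one bond order. As drawn, from left to right, this step is a 1,3-dipolar cycloaddition of a nitrile sulfide to an alkene.

One molecule is the nitrile sulfide, with the chain C2, N5, S9. C2 is triple-bonded to N5, N5 carries the formal plus charge, and S9 sits at the end of the chain with the formal minus charge. C2 also bears a methyl ester group, attached through the carbonyl carbon of the ester.

The other molecule is a cyclopentene, a five-membered carbocycle whose one double bond, C1-C6, lies in the ring. C1 carries a furan ring, joined through the furan carbon next to the ring oxygen. C6 carries one hydrogen, and the remaining three ring atoms are methylene groups.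

The two ends of the nitrile sulfide meet the two ends of the alkene in a definite pairing: C2 bonds to the furan-bearing C1, and S9 bonds to C6. C2-N5 drops to a double bond and C1-C6 drops to a single bond.

New in the product is a five-membered ring of C2, N5, S9, C6 and C1, fused to the carbocycle along C1-C6, and the formal charges are gone. C1 is now a quaternary carbon holding the furan ring, C6 holds S9 and its hydrogen, and both are drawn as stereocentres.

The geometries come from B3LYP-D3(BJ)/def2-SVP; the barriers, electronic energies in the gas phase, count from the separated molecules. At B3LYP-D3(BJ)/def2-SVP this step's barrier is 2.6 kcal/mol, at B3LYP-D3(BJ)/def2-TZVP 6.5 kcal/mol: a move by +3.9 kcal/mol. The 453 steps of its class computed alike show +3.0 kcal/mol in the median for that change, eight of ten between +2.2 kcal/mol and +4.1 kcal/mol: this step lies inside that span. Add the class's median to a barrier at B3LYP-D3(BJ)/def2-SVP: in eight of ten or more of these steps the sum lay within 1.1 kcal/mol of the barrier at B3LYP-D3(BJ)/def2-TZVP; on a next step of the class allow for as much. For this step too the sum came within the allowance: 5.6 kcal/mol, 0.9 kcal/mol from its barrier at B3LYP-D3(BJ)/def2-TZVP.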